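Student: Looking at `CC(=O)[N-:8]/[N+:3](C)=[N:2]/C.C[C:4](CC#N)=[CH2:1]>>CC(=O)[N:8]1[N:3](C)[N:2](C)[C@:4](C)(CC#N)[CH2:1]1`, which bonds have to be made, which have to be given up, and what stands on each side?

Tutor: Two bonds have to be made, N2-C4 and N8-C1, and the two bonds to give up are the double bonds N2-N3 and C4-C1, each of which drops to a single bond. As drawn, from left to right, this step is a 1,3-dipolar cycloaddition of an azimine to an alkene. The azimine `C/[N:2]=[N+:3](\C)[N-:8]C(C)=O` is an open chain of three nitrogen atoms: N8 carries an acetyl group and the formal negative charge, N3 in the middle carries a methyl group and the formal positive charge, and N2 carries a methyl group. The alkene `[CH2:1]=[C:4](C)CC#N` has C1 as its methylene end, and its other end, C4, carries a methyl group and a cyanomethyl group. The right side is one molecule, `CC(=O)[N:8]1[CH2:1][C@@:4](C)(CC#N)[N:2](C)[N:3]1C`, a neutral five-membered ring made up of N8, N3, N2, C4 and C1. The formal charges on N8 and N3 are gone from it, and C4 is a stereocentre, drawn with one configuration.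

By reaction energy is meant the difference between the separate, relaxed molecules of the two sides; the two levels differ in how the energy is computed, not in the structures: the geometries are those of B3LYP-D3(BJ)/def2-SVP; the energies are electronic, in the gas phase. This step's reaction energy is -46.3 kcal/mol at M06-2X/def2-TZVP and -48.6 kcal/mol at ωB97M-V/def2-TZVP; the shift is -2.3 kcal/mol. For this class (232 counted steps), the shift has its median at -2.1 kcal/mol; -2.6 kcal/mol to -1.2 kcal/mol holds eight of ten; this step is among those counted and lies inside that span. As to a further step of the class, its reaction energy at M06-2X/def2-TZVP less 2.1 kcal/mol stands for the one at ωB97M-V/def2-TZVP, usually to within 0.9 kcal/mol, that span's farthest reach from its median; the margin is on the shift between the two levels alone, not on how accurate either level is. Applied to this step, the rule turns -46.3 kcal/mol into -48.4 kcal/mol (less 2.1 kcal/mol), where ωB97M-V/def2-TZVP gives -48.6 kcal/mol, a gap of 0.2 kcal/mol, inside the margin.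

How often such an estimate holds was counted on some computed cases of the class; for further cases it may hold less often.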